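Notes to self on the addition of `O=[N+]([O-])[CH:2]=[CH2:3]` to `Br[c:8]1[cH:1][cH:4]o[cH:6]1`, giving `O=[N+]([O-])[C@@H:2]1[C@@H:4]2O[C@@H:6]([C:8](Br)=[CH:1]2)[CH2:3]1`.

Start from the drawings. In the furan, the ring oxygen sits between C4 and C6. C8 carries the bromine and is joined to C6 and to C1; C1 bears only hydrogen and is joined to C4. In the alkene, the nitro group sits on C2, and C3 is a plain methylene end. The product drawing shows which end went where: C2, the carbon with the nitro group, is attached to C4, and C3 is attached to C6, the carbon next to the brominated C8.

So two bonds form, C4-C2 and C6-C3. C4-C1 drops to a single bond, C8-C6 drops to a single bond, and C2-C3 drops to a single bond. C1-C8 rises to a double bond, and the bromine stays on C8 as a substituent of that new double bond. The oxygen ends up as a bridge between C4 and C6.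

At the saddle point the reacting atoms form a ring of six atoms, and the shape is exo.

What stays open from the drawings: how high is the barrier, what is the reaction energy, and how far does each number depend on the level that is named with it?

Convention for everything below: unless something else is named, an energy here is an electronic energy at B3LYP-D3(BJ)/def2-SVP in the gas phase, and a barrier is counted from the separated molecules. That level is also the one at which all geometries were optimised; every other level is a single point on those geometries.

For the geometry's own level, the calculation gives a barrier of 11.7 kcal/mol in electronic energy above the separated molecules at B3LYP-D3(BJ)/def2-SVP in the gas phase. The product side comes with a -14.9 kcal/mol reaction energy in electronic energy between the separate, relaxed molecules of the two sides at B3LYP-D3(BJ)/def2-SVP in the gas phase.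

Same functional name, other basis set: here there is a barrier of 10.7 kcal/mol in electronic energy above the separated molecules at B3LYP-D3(BJ)/6-31G(d)//B3LYP-D3(BJ)/def2-SVP in the gas phase. Its partner number is a -16.9 kcal/mol reaction energy in electronic energy between the separate, relaxed molecules of the two sides at B3LYP-D3(BJ)/6-31G(d)//B3LYP-D3(BJ)/def2-SVP in the gas phase.

Next level: the single points yield a barrier of 8.0 kcal/mol in electronic energy above the separated molecules at PBE0-D3(BJ)/def2-SVP//B3LYP-D3(BJ)/def2-SVP in the gas phase. As for the shift, going from B3LYP-D3(BJ)/def2-SVP to PBE0-D3(BJ)/def2-SVP//B3LYP-D3(BJ)/def2-SVP, in electronic energy in the gas phase, lowers the barrier, counted from the separated molecules, by 3.6 kcal/mol. The step as a whole has a -24.1 kcal/mol reaction energy in electronic energy between the separate, relaxed molecules of the two sides at PBE0-D3(BJ)/def2-SVP//B3LYP-D3(BJ)/def2-SVP in the gas phase.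

Next level: I note a barrier of 14.4 kcal/mol in electronic energy above the separated molecules at ωB97X-D/def2-SVP//B3LYP-D3(BJ)/def2-SVP in the gas phase. Going from B3LYP-D3(BJ)/def2-SVP to ωB97X-D/def2-SVP//B3LYP-D3(BJ)/def2-SVP, in electronic energy in the gas phase, raises the barrier, counted from the separated molecules, by 2.8 kcal/mol. Alongside stands a -20.3 kcal/mol reaction energy in electronic energy between the separate, relaxed molecules of the two sides at ωB97X-D/def2-SVP//B3LYP-D3(BJ)/def2-SVP in the gas phase.

Final level, with the triple-zeta basis set: the result is a barrier of 15.9 kcal/mol in electronic energy above the separated molecules at ωB97M-V/def2-TZVP//B3LYP-D3(BJ)/def2-SVP in the gas phase. The reaction energy entry is a -18.7 kcal/mol reaction energy in electronic energy between the separate, relaxed molecules of the two sides at ωB97M-V/def2-TZVP//B3LYP-D3(BJ)/def2-SVP in the gas phase. Going from B3LYP-D3(BJ)/def2-SVP to ωB97M-V/def2-TZVP//B3LYP-D3(BJ)/def2-SVP, in electronic energy in the gas phase, raises the barrier, counted from the separated molecules, by 4.2 kcal/mol.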